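Read the groups off the drawing: `C/[N:7]=[CH:3]/C.C[NH:8][CH2:6]O>>C[N:7]([CH:3](C)[NH:8]C)[CH2:6]O`. A class means here the same pattern of bonds that form, break or change their order, between the same elements; its members are steps of two public data sets, computed anew. What is the molecule on the left? It is an imine: C3 and N7 are joined by a double bond, C3 carries a methyl group and one hydrogen, and N7 carries a methyl group. What is its partner? It is an amine with a hydroxymethyl group on nitrogen: N8 bears a methyl group, one hydrogen and the methylene carbon C6, and C6 carries a hydroxyl group and two hydrogens. You now have the four atoms to watch, the two nitrogens N7 and N8 and the two carbons C3 and C6.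

Which bonds change? Take the methylene carbon: C6-N8 breaks and C6-N7 forms, and the hydroxymethyl group passes from N8 to N7 in the same step. Now take the carbon of the imine: N8-C3 forms, and C3-N7 drops to a single bond. Does a hydrogen move? Not as drawn: N8 has its hydrogen and its methyl group on both sides of the arrow. At the saddle point the reacting atoms N8, C3, N7 and C6 form a ring of four atoms. What is new in the product? N7 now bears three carbons, namely its methyl group, C3 and C6, and C3 bears two nitrogens, N7 and N8, beside its methyl group and its hydrogen. Electronic energies in the gas phase, barriers from the separated molecules; both levels on geometries from B3LYP-D3(BJ)/def2-SVP. 73.9 kcal/mol at M06-2X/def2-TZVP, 72.8 kcal/mol at ωB97M-V/def2-TZVP: this step's barrier moves by -1.1 kcal/mol between the two. That move has a median of -0.8 kcal/mol in its class (106 steps computed alike) and runs from -1.7 kcal/mol to 0.0 kcal/mol in eight of ten: this step lies inside that span. Add the class's median to a barrier at M06-2X/def2-TZVP: in eight of ten or more of these steps the sum lay within 0.9 kcal/mol of the barrier at ωB97M-V/def2-TZVP; on a next step of the class allow for as much. On this step itself 73.9 kcal/mol with the median added gives 73.1 kcal/mol, 0.3 kcal/mol from the 72.8 kcal/mol at ωB97M-V/def2-TZVP: within that allowance; with nothing added the two barriers lie 1.1 kcal/mol apart; this step is one of the 106 steps counted.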